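`CO[C:9](=[CH2:5])/[CH:7]=[CH:4]/CCC/[CH:3]=[CH:8]/C`

A: C9 carries a methoxy group and stands between two double bonds' worth of chain: C5 is doubly bonded to C9, and C7, the neighbour of C9, is doubly bonded to C4. C4 has a tether of three methylene carbons running to C3, and C3 is doubly bonded to C8, which bears a methyl group.

B: And the step as drawn?

A: It is drawn as `CO[C:9](=[CH2:5])/[CH:7]=[CH:4]/CCC/[CH:3]=[CH:8]/C>>CO[C:9]1=[CH:7][C@@H:4]2CCC[C@@H:3]2[C@@H:8](C)[CH2:5]1`. The step drawn here, read from left to right, is an intramolecular Diels-Alder reaction.

B: Which bonds change in the drawing?

A: C5-C8 and C4-C3 are the two new bonds. C8-C3, C5-C9 and C7-C4 each drop to a single bond, and C9-C7 rises to a double bond. The drawn product has a five-membered ring fused to a six-membered ring, and the methoxy group stays on a double bond of the six-membered ring.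

B: What would one expect from the structures alone?

A: The forecaster reasoned that the alkene at C8-C3 would offer no acceptor group, so the electronic bias from the methoxy group would be weak. The forecaster thought that the tether would dominate and would hold C3 close to C4. It reasoned that C4-C3 would change earlier than C5-C8. C5-C8 should lag because C8 would have to carry its methyl group past the diene terminus.

B: And the height and the shape of the path?

A: The forecaster judged that a plain alkene and a mild methoxy group should give the barrier of an ordinary thermal ring closure. The transition state should lie roughly midway between reactant and product. The path should run through that single transition state in one stage, with no intermediate.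

B: Then to the calculation. On what terms do we read it?

A: For all that comes, the level is B3LYP-D3(BJ)/def2-SVP in the gas phase, the energies are given in electronic energy and a barrier is counted from the minimum at the reactant end of the path, unless something else is named. The charges are IAO charges and the bond orders are of Wiberg's kind, in the IAO basis.

B: Take C5-C8 and C4-C3 at a point near the start of the stretch. Where do they stand?

A: 5% of the way along the stretch of the path in which the bonds change, the electronic energy at B3LYP-D3(BJ)/def2-SVP in the gas phase lies 13.1 kcal/mol above the minimum at the reactant end of the path; C5-C8 measures 2.65 Å (bond order 0.07), C4-C3 measures 2.64 Å (0.06).

B: Where does the transition state lie?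

A: The transition state lies at 46% of the stretch of the path in which the bonds change. Look again at C5-C8 and C4-C3 at that point. 46% of the way along the stretch of the path in which the bonds change, the electronic energy at B3LYP-D3(BJ)/def2-SVP in the gas phase lies 25.1 kcal/mol above the minimum at the reactant end of the path; C5-C8 measures 2.19 Å (bond order 0.40), C4-C3 measures 2.27 Å (0.34).

B: And how far is it from there to the other end?

A: From the point at 46% of that stretch the energy has 56.6 kcal/mol yet to fall to the minimum at the product end of the path. The step has a -31.5 kcal/mol reaction energy between the minima at the two ends of the path, in electronic energy at B3LYP-D3(BJ)/def2-SVP in the gas phase.

B: How high is the barrier?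

A: The calculation gives a barrier of 30.4 kcal/mol above the minimum at the reactant end of the path, in electronic energy at ωB97M-V/def2-TZVP//B3LYP-D3(BJ)/def2-SVP in the gas phase, beside a barrier of 25.1 kcal/mol above the minimum at the reactant end of the path, in electronic energy at B3LYP-D3(BJ)/def2-SVP in the gas phase. The blind forecast of 24.0 kcal/mol for the barrier in electronic energy above the minimum at the reactant end of the path at B3LYP-D3(BJ)/def2-SVP in the gas phase lies 1.1 kcal/mol under the calculated value and counts as a hit.

B: How far have the bond changes come at the transition state?

A: The blind forecast that the transition state would be central does not hold: judged by how far the bond changes have come at the transition state, 38% on average (under 40% early, over 60% late), the transition state is early; the per cent of the stretch says where it lies on the way, which is another measure.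

B: Where along the stretch is each new bond half changed?

A: C5-C8 is half changed at 51% of the stretch of the path in which the bonds change, and C4-C3 is half changed at 55% of that stretch. The blind forecast that C4-C3 would change before C5-C8 along the path stays open: the calculation does not settle it.

B: Do the bonds change in one stage or in several?

A: The forecast that the path would run in one stage holds: along the path the bonds change in one stage.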